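Look at what sits on the reacting atoms in `C=C[N:9]=[N+:1]=[N-:5].COC(=O)C[C:2]#[C:6]C>>C=C[n:9]1[n:1][n:5][c:2](CC(=O)OC)[c:6]1C`. On the azide, N9 carries a vinyl group. On the alkyne, C6 carries a methyl group, and C2 carries a methylene that leads on to the ester group. What must change? N9-C6 forms, and N5-C2 forms.

The step drawn here, read from left to right, is a 1,3-dipolar cycloaddition of an azide to an alkyne.

How high would you expect the climb to be from these structures alone? The forecaster reasoned that the alkyne was essentially unactivated. It judged that neither group would be conjugated with the triple bond. The forecaster argued that the methylene would insulate the ester group. It reasoned that no strong polarization would ease the climb. The vinyl group should stabilize the azide a little. The barrier should therefore lie somewhat above that of a bare azide with a terminal alkyne. And what about the energy of the whole step? The forecaster reasoned that it would come from turning pi bonds into sigma bonds in the product ring. It expected a strongly exothermic step.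

Now fix the terms for every energy to come: unless something else is named, barriers are counted from the separated molecules and given in electronic energy, in the gas phase, at ωB97M-V/def2-TZVP//B3LYP-D3(BJ)/def2-SVP. What does the climb come to? The calculation puts it at a 19.4 kcal/mol barrier above the separated molecules, in electronic energy at ωB97M-V/def2-TZVP//B3LYP-D3(BJ)/def2-SVP in the gas phase. On this climb, the blind forecast of 27.0 kcal/mol for the barrier in electronic energy above the separated molecules at ωB97M-V/def2-TZVP//B3LYP-D3(BJ)/def2-SVP in the gas phase was 7.6 kcal/mol too high.

What do other levels give for the same saddle point? Keeping the structures of the saddle point and of the minima on both sides as B3LYP-D3(BJ)/def2-SVP gave them, the barrier in electronic energy above the separated molecules in the gas phase is 13.0 kcal/mol at B3LYP-D3(BJ)/def2-SVP, 16.7 kcal/mol at B3LYP-D3(BJ)/def2-TZVP, 13.5 kcal/mol at PBE0-D3(BJ)/def2-SVP, 21.4 kcal/mol at ωB97X-D/def2-TZVP and 19.4 kcal/mol at ωB97M-V/def2-TZVP. Now set each beside the level of the geometry. With B3LYP-D3(BJ)/def2-SVP as the reference, B3LYP-D3(BJ)/def2-TZVP//B3LYP-D3(BJ)/def2-SVP gives a barrier, counted from the separated molecules, that is 3.7 kcal/mol higher, in electronic energy in the gas phase. Next, with B3LYP-D3(BJ)/def2-SVP as the reference, PBE0-D3(BJ)/def2-SVP//B3LYP-D3(BJ)/def2-SVP moves the barrier, counted from the separated molecules, by no more than 0.5 kcal/mol, in electronic energy in the gas phase: the two values count as about the same. Then, with B3LYP-D3(BJ)/def2-SVP as the reference, ωB97X-D/def2-TZVP//B3LYP-D3(BJ)/def2-SVP gives a barrier, counted from the separated molecules, that is 8.4 kcal/mol higher, in electronic energy in the gas phase.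

Where does the step lead? The calculation finds a -69.6 kcal/mol reaction energy between the minima at the two ends of the path, in electronic energy at ωB97M-V/def2-TZVP//B3LYP-D3(BJ)/def2-SVP in the gas phase. The level of the geometry gives a -67.6 kcal/mol reaction energy between the minima at the two ends of the path, in electronic energy at B3LYP-D3(BJ)/def2-SVP in the gas phase. The step also has a -73.5 kcal/mol reaction energy between the separate, relaxed molecules of the two sides, in electronic energy at ωB97M-V/def2-TZVP//B3LYP-D3(BJ)/def2-SVP in the gas phase. The blind forecast of -60.0 kcal/mol for the reaction energy in electronic energy between the separate, relaxed molecules of the two sides at ωB97M-V/def2-TZVP//B3LYP-D3(BJ)/def2-SVP in the gas phase was 13.5 kcal/mol too high.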